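In `CC(C)C/[CH:9]=[CH:7]/[C:8](C)(C)[S:2][C:1]#[N:6]>>CC(C)C[C@H:9]([CH:7]=[C:8](C)C)[N:6]=[C:1]=[S:2]` the bonds to make and break are these: N6-C9 forms and S2-C8 breaks. On the left, S2 is bonded to C8, which carries two methyl groups, and C1 bridges S2 and N6, with a triple bond to N6. C9 is the alkene carbon that carries the isobutyl group, and C7 is its partner in the double bond. On the right, N6 is bonded to C9, the carbon-carbon double bond now joins C7 and C8, and C1 stands between N6 and S2 with a double bond on each side. So C7-C9 drops to a single bond, C8-C7 gains double-bond character and C1-S2 rises to a double bond, and N6-C1 goes from triple to double as drawn. At the transition state the reacting atoms form a ring of six atoms.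

The step drawn here, read from left to right, is a [3,3]-sigmatropic rearrangement of an allylic cyanate or thiocyanate to an isocyanate or isothiocyanate.

What is open: how high is the climb to that saddle point, from which zero is it counted, how far does the number move with the level of theory, what does a continuum solvent do to it, and where does the step end up?

For these notes, the level is ωB97M-V/def2-TZVP//B3LYP-D3(BJ)/def2-SVP in the gas phase, the energies are given in electronic energy and a barrier is counted from the reactant at its lowest located minimum, unless something else is named. The saddle point comes with a barrier of 23.1 kcal/mol at ωB97M-V/def2-TZVP//B3LYP-D3(BJ)/def2-SVP in the gas phase, in electronic energy, above the reactant at its lowest located minimum. The minimum at the reactant end of the path is a starting point of its own, and from there the calculation has a barrier of 22.7 kcal/mol at ωB97M-V/def2-TZVP//B3LYP-D3(BJ)/def2-SVP in the gas phase, in electronic energy, above the minimum at the reactant end of the path.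

Next question, the level. With the geometries held, the barrier in electronic energy above the reactant at its lowest located minimum in the gas phase, always with the saddle point and the minima on both sides as optimised at B3LYP-D3(BJ)/def2-SVP, comes to 14.7 kcal/mol at B3LYP-D3(BJ)/def2-SVP, 21.2 kcal/mol at ωB97X-D/6-311+G(d,p), 21.8 kcal/mol at ωB97X-D/def2-SVP, 22.1 kcal/mol at ωB97X-D/def2-TZVP and 23.1 kcal/mol at ωB97M-V/def2-TZVP. Measured against the level the geometries came from, from B3LYP-D3(BJ)/def2-SVP to ωB97X-D/6-311+G(d,p)//B3LYP-D3(BJ)/def2-SVP the barrier, counted from the reactant at its lowest located minimum, rises by 6.5 kcal/mol; both barriers are in electronic energy in the gas phase. Likewise, from B3LYP-D3(BJ)/def2-SVP to ωB97X-D/def2-SVP//B3LYP-D3(BJ)/def2-SVP the barrier, counted from the reactant at its lowest located minimum, rises by 7.1 kcal/mol; both barriers are in electronic energy in the gas phase. And from B3LYP-D3(BJ)/def2-SVP to ωB97X-D/def2-TZVP//B3LYP-D3(BJ)/def2-SVP the barrier, counted from the reactant at its lowest located minimum, rises by 7.4 kcal/mol; both barriers are in electronic energy in the gas phase.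

Solvent comes last, one solvent at a time, each with both continuum models. At B3LYP-D3(BJ)/def2-SVP, in electronic energy, a conductor-like polarizable continuum model of toluene in place of the gas phase lowers the barrier, counted from the reactant at its lowest located minimum, by 1.2 kcal/mol; at B3LYP-D3(BJ)/def2-SVP, in electronic energy, the SMD (solvation model based on density) continuum model of toluene in place of the gas phase lowers the barrier, counted from the reactant at its lowest located minimum, by 1.8 kcal/mol. Now the second solvent. At B3LYP-D3(BJ)/def2-SVP, in electronic energy, a conductor-like polarizable continuum model of acetonitrile in place of the gas phase lowers the barrier, counted from the reactant at its lowest located minimum, by 2.4 kcal/mol; at B3LYP-D3(BJ)/def2-SVP, in electronic energy, the SMD (solvation model based on density) continuum model of acetonitrile in place of the gas phase lowers the barrier, counted from the reactant at its lowest located minimum, by 3.0 kcal/mol.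

Where does the step lead? The step shows a -10.2 kcal/mol reaction energy at B3LYP-D3(BJ)/def2-SVP in the gas phase, in electronic energy, between the minima at the two ends of the path. The step has a -2.5 kcal/mol reaction energy at ωB97M-V/def2-TZVP//B3LYP-D3(BJ)/def2-SVP in the gas phase, in electronic energy, between the minima at the two ends of the path.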